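`c1c[n:8]([CH3:5])[n:7][n:9]1`

A methyl group, C5 with its three hydrogens, sits on the ring nitrogen N8, and next to N8 stands the ring nitrogen N7, which carries its two ring bonds and nothing else: `c1c[n:8]([CH3:5])[n:7][n:9]1>>c1c[n+:8]([CH2-:5])[nH:7][n:9]1`. A hydrogen-nitrogen bond forms and a carbon-hydrogen bond breaks: this step and the other members of its class, steps that start from one molecule, taken from two public data sets and computed anew, share this pattern of bonds. The sorting looks at the changing bonds and at which of them share an atom, at nothing beyond in the molecule; the members hold up to 9 non-hydrogen atoms. The reactant is a neutral triazole, a five-membered ring of three adjacent nitrogen atoms and two carbon atoms, and the methyl group is its one substituent. Each of the two ring carbons bears one hydrogen. Of the three nitrogens, N8 is bonded to one ring carbon and to the methyl carbon, N7 is the middle one, and N9 is bonded to N7 and to the second ring carbon. The hydrogen that changes partner is H5, one of the methyl hydrogens. C5 and N7 share no bond with each other; each is bonded to N8, which stands between them. In this step C5-H5 breaks and N7-H5 forms. The drawn product has N7-H5 as its new bond. C5 is now a methylene end with two hydrogens and a formal negative charge, and N8, directly bonded to it, bears a formal positive charge. The product is neutral overall, with these two opposite charges on neighbouring atoms. The two barriers told here count from the minimum at the reactant end of the path; in this class one molecule passes through the saddle point; all at B3LYP-D3(BJ)/def2-SVP, geometries and harmonic frequencies too, as an ideal gas at 298.15 K and 1 atm. The Gibbs free energy of activation is the electronic barrier plus the changes in zero-point energy and thermal enthalpy, plus the entropy term, which is minus the temperature times the change in entropy. The electronic barrier of this step, 70.5 kcal/mol, becomes 67.5 kcal/mol in free energy: the correction amounts to -3.0 kcal/mol. Four in five of 197 counted steps of the class show a correction from -4.4 kcal/mol to -3.0 kcal/mol, median -3.7 kcal/mol; this step's correction lies at the upper end of that range. Taking 3.7 kcal/mol off the electronic barrier of each of these steps gave the one in free energy to within 0.7 kcal/mol in at least four cases in five: the margin to keep. Tried on this step: 70.5 kcal/mol with 3.7 kcal/mol taken off comes to 66.8 kcal/mol; the calculation gives 67.5 kcal/mol: 0.7 kcal/mol off, inside the margin.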